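As drawn, `C/[N:6]=[C:9](C)/[CH:4]=[C:5](/C)[O:7][C:3](=O)C1CC1>>C[N:6](/[C:9](C)=[CH:4]\[C:5](C)=[O:7])[C:3](=O)C1CC1`, the reaction has a methyl group on each of N6, C9 and C5, a single hydrogen on C4, and a cyclopropane ring on the carbonyl carbon C3. The step drawn here, read from left to right, is a 1,5-shift of an acyl group from oxygen to nitrogen. The reactant `C/[N:6]=[C:9](C)/[CH:4]=[C:5](/C)[O:7][C:3](=O)C1CC1` is an enol ester that carries an imine group on C4. Its backbone runs from N6 through C9 and C4 to C5 and on to O7, with N6-C9 and C4-C5 drawn as double bonds and C9-C4 and C5-O7 as single bonds. O7 links C5 to C3, and C3 carries a carbonyl oxygen that bears no label and whose bond to C3 is drawn double on both sides. N6 has two neighbours in the reactant, its methyl carbon and C9. The path along the bonds from N6 to C3 passes through C9, C4, C5 and O7.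

Across the arrow, one bond forms and one breaks: N6-C3 forms, and O7-C3 breaks. Four bonds of the backbone change order: C9-C4 rises to a double bond and C5-O7 rises to a double bond, while N6-C9 drops to a single bond and C4-C5 drops to a single bond. In the product `C[C:5](=[O:7])/[CH:4]=[C:9](/C)[N:6](C)[C:3](=O)C1CC1`, N6 bears three carbons and is the nitrogen of a tertiary amide, and C5 is a ketone carbon with O7 as its oxygen. The three-membered ring on C3 is the same on both sides, as are the three methyl groups and the hydrogen on C4. No atom enters or leaves, so the two species are isomers.

Counted from the reactant at its lowest located minimum: electronic energies, gas phase, geometries from B3LYP-D3(BJ)/def2-SVP throughout. At B3LYP-D3(BJ)/def2-SVP this step's barrier is 5.8 kcal/mol, at ωB97M-V/def2-TZVP 7.5 kcal/mol: a move by +1.7 kcal/mol. Its class, 96 steps computed alike, has a median of +2.3 kcal/mol for that change, with eight of ten from +1.2 kcal/mol to +3.1 kcal/mol: this step lies inside that span. In eight of ten or more of these steps the class's median, added to the barrier at B3LYP-D3(BJ)/def2-SVP, gave the barrier at ωB97M-V/def2-TZVP to within 1.1 kcal/mol: on a next step of the class computed alike allow for that much. On this step itself 5.8 kcal/mol with the median added gives 8.1 kcal/mol, 0.6 kcal/mol from the 7.5 kcal/mol at ωB97M-V/def2-TZVP: within that allowance; with nothing added the two barriers lie 1.7 kcal/mol apart; this step is one of the 96 steps counted.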